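Let us read this drawing together: `COC(=O)[C@:1]12[C@@](C)(CO)C[C@H:4]([CH:7]=[N:2]1)[N:3]=[N:5]2>>COC(=O)[C:1]1=[N:2][CH:7]=[CH:4]C[C@]1(C)CO.[N:3]#[N:5]`. Start on the left, at C1. It carries the ester group, and it is bonded to N2, to N5 and to a ring carbon that holds a methyl group and a hydroxymethyl group. Now go across to C4. It carries one hydrogen, and it is bonded to N3, to C7 and to a ring methylene, and that methylene is joined to the substituted carbon. So C1 and C4 are tied together through N5 and N3, through N2 and C7, and through those two carbons.

What changes on the way to the right side? C1-N5 breaks, N3-C4 breaks, N3-N5 rises to a triple bond, and N3 and N5 leave as dinitrogen. In the ring that remains, C1-N2 rises to a double bond, C4-C7 rises to a double bond, and C7-N2 drops to a single bond. As drawn, from left to right, this step is a retro-Diels-Alder loss of dinitrogen from the bicyclic adduct of an azine and an alkene.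

Now you have two questions. How high is the barrier of this step? And when a colleague quotes you that barrier, what exactly is being quoted: which zero, which method, which medium?

The level is ωB97M-V/def2-TZVP//B3LYP-D3(BJ)/def2-SVP in the gas phase and the energies are given in electronic energy, unless something else is named; a barrier is counted from the reactant at its lowest located minimum. In the calculation, this step has a barrier in electronic energy above the reactant at its lowest located minimum at ωB97M-V/def2-TZVP//B3LYP-D3(BJ)/def2-SVP in the gas phase that comes to 10.4 kcal/mol.

From where did we count? The left side of the drawing holds one molecule, with no second partner to pull away. Its path, though, starts at a minimum of its own. Count from there and the calculation gives a barrier in electronic energy above the minimum at the reactant end of the path at ωB97M-V/def2-TZVP//B3LYP-D3(BJ)/def2-SVP in the gas phase that comes to 9.2 kcal/mol.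

Next, the method of calculation. What does each one give? Keeping the structures of the saddle point and of the minima on both sides as B3LYP-D3(BJ)/def2-SVP gave them, the barrier in electronic energy above the reactant at its lowest located minimum in the gas phase is 6.3 kcal/mol at B3LYP-D3(BJ)/def2-SVP, 5.6 kcal/mol at B3LYP/6-31G(d), 11.1 kcal/mol at ωB97X-D/def2-SVP and 10.4 kcal/mol at ωB97M-V/def2-TZVP.

How far does each move away from the geometry's own method shift the number? In electronic energy in the gas phase, the change from B3LYP-D3(BJ)/def2-SVP to B3LYP/6-31G(d)//B3LYP-D3(BJ)/def2-SVP moves the barrier, counted from the reactant at its lowest located minimum, by 0.7 kcal/mol, which counts as about the same. Next, in electronic energy in the gas phase, the change from B3LYP-D3(BJ)/def2-SVP to ωB97X-D/def2-SVP//B3LYP-D3(BJ)/def2-SVP raises the barrier, counted from the reactant at its lowest located minimum, by 4.8 kcal/mol.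

Does a medium around the molecule move the number? Take the continuum models one medium at a time. Going from the gas phase to a conductor-like polarizable continuum model of toluene at B3LYP-D3(BJ)/def2-SVP, in electronic energy, raises the barrier, counted from the reactant at its lowest located minimum, by 1.2 kcal/mol, and going from the gas phase to the SMD (solvation model based on density) continuum model of toluene at B3LYP-D3(BJ)/def2-SVP, in electronic energy, raises the barrier, counted from the reactant at its lowest located minimum, by 1.1 kcal/mol. Now the other medium. Going from the gas phase to a conductor-like polarizable continuum model of acetonitrile at B3LYP-D3(BJ)/def2-SVP, in electronic energy, raises the barrier, counted from the reactant at its lowest located minimum, by 2.3 kcal/mol, and going from the gas phase to the SMD (solvation model based on density) continuum model of acetonitrile at B3LYP-D3(BJ)/def2-SVP, in electronic energy, raises the barrier, counted from the reactant at its lowest located minimum, by 2.6 kcal/mol.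

Where does the step lead? The step has a reaction energy of -38.1 kcal/mol in electronic energy between the minima at the two ends of the path at ωB97M-V/def2-TZVP//B3LYP-D3(BJ)/def2-SVP in the gas phase. The same path shows a reaction energy of -37.0 kcal/mol in electronic energy between the minima at the two ends of the path at B3LYP-D3(BJ)/def2-SVP in the gas phase.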